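`C/[N+:4]([CH2-:2])=[CH:6]\[C:5](C)=O.Br[C:9]#[CH:3]`

What does the group on C6 do to the barrier of the cycloaddition `C/[N+:4]([CH2-:2])=[CH:6]\[C:5](C)=O.Br[C:9]#[CH:3]>>C[N:4]1[CH2:2][C:9](Br)=[CH:3][C@@H:6]1[C:5](C)=O`, drawn for the acetyl member, when a phenyl group takes its place?

As drawn, the azomethine ylide `[CH2-:2]/[N+:4](C)=[CH:6]/[C:5](C)=O` carries a methyl group on N4, two hydrogens on the methylene end C2 and the acetyl group on C6. The phenyl member starts from `[CH2-:2]/[N+:4](C)=[CH:6]/c1ccccc1`, which differs in that group alone. The partner in both is bromoacetylene `[CH:3]#[C:9]Br`, with bromine on C9 and hydrogen on C3. Two bonds form, C6-C3 and C2-C9, the double bond N4-C6 becomes a single bond, and the triple bond C3-C9 becomes a double bond in a five-membered ring. The varied group sits directly on C6, an atom that gains a bond.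

The forecaster pictured the filled orbital of the ylide pushing into the alkyne. The acetyl group was thought to delocalise the negative charge onto its oxygen and to lower that orbital. That stabilisation would have to be paid back at the transition state, where C6 would pyramidalise. The phenyl group was thought to stabilise the ylide more mildly and to lose less at C6. The forecaster concluded that the phenyl member would have the lower barrier and guessed a figure for the gap.

The setting, unless another is named: electronic energy, ωB97M-V/def2-TZVP//B3LYP-D3(BJ)/def2-SVP, the gas phase, with a barrier measured from the separated molecules. The blind forecast that the phenyl member would have the lower barrier holds: the barrier in electronic energy above the separated molecules at ωB97M-V/def2-TZVP//B3LYP-D3(BJ)/def2-SVP in the gas phase for the acetyl member, 3.5 kcal/mol, is higher than that for the phenyl member, -2.1 kcal/mol. On the size of the gap, the blind forecast of 2.5 kcal/mol for the gap by which the phenyl member would lie below the other, both barriers taken in electronic energy above the separated molecules at ωB97M-V/def2-TZVP//B3LYP-D3(BJ)/def2-SVP in the gas phase, came out 3.1 kcal/mol too small. Stated from one member to the other, the barrier in electronic energy above the separated molecules at ωB97M-V/def2-TZVP//B3LYP-D3(BJ)/def2-SVP in the gas phase of the phenyl member lies 5.6 kcal/mol below that of the acetyl member. For comparison, the barrier in electronic energy above the separated molecules at B3LYP-D3(BJ)/def2-SVP in the gas phase for the phenyl member, -3.7 kcal/mol, is lower than that for the acetyl member, 0.6 kcal/mol.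

Now the transition states. Charges are IAO charges and bond orders are Wiberg bond orders in the IAO basis, at B3LYP-D3(BJ)/def2-SVP. In the calculation, the transition state is early in both members. The bonds to look at are C6-C3 and C2-C9. Across this pair of bonds, the mean share of their change in bond order that the two forming bonds have made at the transition state of the acetyl member, 20%, is larger than that at the transition state of the phenyl member, 14%. Within the phenyl member, C2-C9 and C6-C3 are about equally far along at the transition state of the phenyl member. Beyond these bonds, the two members are about the same in the charge on C3, the charge on C9 and the synchronicity, all at the transition state.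

The step ends at the ring `CC(=O)[C@H]1C=C(Br)CN1C` for the acetyl member and at `CN1CC(Br)=C[C@@H]1c1ccccc1` for the phenyl member. For these end points, the reaction energy in electronic energy between the separate, relaxed molecules of the two sides at ωB97M-V/def2-TZVP//B3LYP-D3(BJ)/def2-SVP in the gas phase for the phenyl member, -96.2 kcal/mol, is lower than that for the acetyl member, -82.0 kcal/mol.

The two ends of the ylide remain. On the carbon that bears the varied group, the charge on C6 at the transition state of the phenyl member, -0.14 e, is more positive than that at the transition state of the acetyl member, -0.19 e. At the methylene end, the charge on C2 at the transition state of the phenyl member, -0.29 e, is more negative than that at the transition state of the acetyl member, -0.21 e.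

Which of these two charges goes along with the barrier in this pair?

In this pair the lower barrier in electronic energy above the separated molecules at ωB97M-V/def2-TZVP//B3LYP-D3(BJ)/def2-SVP in the gas phase goes with the more negative charge on C2 at the transition state.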